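`[CH2:4]=[O+:9][O-:7].CC(C)(C)OC(=O)[CH:3]=[CH2:5]>>CC(C)(C)OC(=O)[C@H:3]1[O:7][O:9][CH2:4][CH2:5]1`

`[CH2:4]=[O+:9][O-:7].FC(F)(F)C(F)(F)[CH:3]=[CH2:5]>>FC(F)(F)C(F)(F)[C@@H:3]1[O:7][O:9][CH2:4][CH2:5]1`

Taken from left to right as drawn, the one reaction is a 1,3-dipolar cycloaddition of a carbonyl oxide to an alkene and so is the other.

Notes to self: the tert-butoxycarbonyl member and the pentafluoroethyl member share the same carbonyl oxide on the left-hand side, with methylene carbon C4, positively charged middle oxygen O9 and negatively charged terminal oxygen O7. Its partner in each member is an alkene with a double bond between C3 and C5, where C5 is the methylene end and C3 bears the group. The right-hand side of each member is one neutral molecule with a single five-membered ring. The ring runs C3, O7, O9, C4, C5 and closes back on C3. New on the right in both members: C4-C5 forms, and O7-C3 forms. C4-O9 drops to a single bond, and C5-C3 drops to a single bond. The one changed group is the tert-butoxycarbonyl group, attached through its carbonyl carbon, in the tert-butoxycarbonyl member, and the pentafluoroethyl group in the pentafluoroethyl member. On the left-hand side it stands directly on C3, an atom whose bonds change; on the right-hand side it stands on that same C3, now the ring carbon bonded to O7 and C5.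

The four reaction energies are electronic energies, computed for the gas phase; right-hand side less left-hand side, taken between the separate, relaxed molecules of the two sides: that is either member's reaction energy; lower means further towards the negative; at 1.0 kcal/mol or less apart, two reaction energies are too close to call; reactants and products keep the structures optimised at B3LYP-D3(BJ)/def2-SVP, at whichever level their energy is computed.

At B3LYP-D3(BJ)/def2-SVP the tert-butoxycarbonyl member shows a reaction energy of -65.4 kcal/mol, the pentafluoroethyl member one of -68.6 kcal/mol: the pentafluoroethyl member is lower in reaction energy by 3.2 kcal/mol.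

The tert-butoxycarbonyl member has a reaction energy of -69.1 kcal/mol at ωB97M-V/def2-TZVP, the pentafluoroethyl member one of -70.8 kcal/mol: the pentafluoroethyl member is lower in reaction energy by 1.7 kcal/mol.

Subtracting the tert-butoxycarbonyl member's reaction energy from the pentafluoroethyl member's gives the energy of a formal exchange: the pentafluoroethyl member's reaction forwards, the tert-butoxycarbonyl member's backwards.

The shifts from B3LYP-D3(BJ)/def2-SVP to ωB97M-V/def2-TZVP are -3.7 kcal/mol (the tert-butoxycarbonyl member) and -2.2 kcal/mol (the pentafluoroethyl member); the difference between the two changes by 1.5 kcal/mol, from -3.2 kcal/mol to -1.7 kcal/mol.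

In this class, where 196 pairs of 175 reactions are counted, the median shift of a reaction energy is 4.2 kcal/mol in size, the median change of a difference 0.9 kcal/mol; eight in ten differences change by 1.5 kcal/mol or less; ranking is possible at B3LYP-D3(BJ)/def2-SVP for 136 pairs: at ωB97M-V/def2-TZVP the ranking comes out the same in 116, opposite in none, too close to call in 20; that count includes this pair.

Given a further pair from this class, carry the difference at B3LYP-D3(BJ)/def2-SVP over unchanged; eight times out of ten the difference at ωB97M-V/def2-TZVP lies within 1.5 kcal/mol of that; in 116 of the 136 ranked pairs the lower member stays the same; single reaction energies are shifted at least twice as much, 4.2 kcal/mol against 0.9 kcal/mol in the median; the accuracy of either level is not what these counts test.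

Held against that rule, this pair's difference changes by 1.5 kcal/mol, within the rule's 1.5 kcal/mol; and the pentafluoroethyl member keeps the lower reaction energy from B3LYP-D3(BJ)/def2-SVP to ωB97M-V/def2-TZVP.

How often such an estimate holds was counted on some computed cases of the class; for further cases it may hold less often.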